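`[F:5][C:7][F:6].CC(C)(c1ccccc1)[C:8]#[CH:9]`

The question is which bonds must be made and broken between C7, C8 and C9 in `[F:5][C:7][F:6].CC(C)(c1ccccc1)[C:8]#[CH:9]>>CC(C)(c1ccccc1)[C:8]1=[CH:9][C@@:7]1([F:5])[F:6]`. As drawn, from left to right, this step is an addition of a singlet carbene to an alkyne (a cyclopropene forms). Two bonds form, C7-C9 and C7-C8, and the drawing shows none breaking outright. C7 is the one atom that takes part in both new bonds, while C8 and C9 each take part in one. C9-C8, the triple bond of the alkyne, drops to a double bond. The carbene `[F:5][C:7][F:6]` brings C7, which has two neighbours, F5 and F6, and bears no hydrogen. The alkyne `[CH:9]#[C:8]C(C)(C)c1ccccc1` is terminal: C9 is its end carbon and bears one hydrogen, while C8 bears a carbon that holds two methyl groups and a phenyl ring. In the product `CC(C)([C:8]1=[CH:9][C:7]1([F:5])[F:6])c1ccccc1`, C7, C8 and C9 make up a three-membered ring. C7 there has four neighbours: F5, F6, C8 and C9. Barriers are told in electronic energy, at B3LYP-D3(BJ)/def2-SVP; a solvent model enters by single points alone, on the geometries optimised in the gas phase; every barrier is taken from the separated molecules. This step's barrier is 5.7 kcal/mol in the gas phase and 6.9 kcal/mol in a conductor-like polarizable continuum model of acetonitrile, and the shift is +1.2 kcal/mol. With 101 steps of this class counted, a median shift of +1.3 kcal/mol is found, and a span of +0.9 kcal/mol to +1.7 kcal/mol for eight of ten; this step is one of the counted; it lies within that span. When a further step of the class is taken up, the barrier in the gas phase plus 1.3 kcal/mol serves as the estimate of the one in the conductor-like model of acetonitrile; the margin that goes with the estimate is 0.4 kcal/mol, the farthest that the span runs from its median; no error of a continuum model is in that margin, only the spread of the shift. For the step at hand, 5.7 kcal/mol plus 1.3 kcal/mol gives 7.0 kcal/mol; the barrier computed in the conductor-like model of acetonitrile is 6.9 kcal/mol, a distance of 0.1 kcal/mol, inside the margin; with nothing added the gap would be 1.2 kcal/mol.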